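Look at `C[CH:7]=[N+:9]=[N-:8].FC(F)[C:3]#[CH:2]>>C[C@@H:7]1[N:9]=[N:8][CH:2]=[C:3]1C(F)F` and name the bonds that have to be made and broken.

As drawn, from left to right, this step is a 1,3-dipolar cycloaddition of a diazo compound to an alkyne.

Which bonds are new on the right? C7-C3 and N8-C2 form. And which are gone? None breaks as drawn; C7-N9 drops to a single bond, and C3-C2, a triple bond on the left, drops to a double bond. What are the two molecules you start from? The molecule `C[CH:7]=[N+:9]=[N-:8]` is the diazo compound: its chain runs C7, N9, N8, with a formal positive charge on N9, a formal negative charge on N8, and a methyl group and one hydrogen on C7. The molecule `[CH:2]#[C:3]C(F)F` is the alkyne: C2 carries one hydrogen, C3 a difluoromethyl group. And the product? The molecule `C[C@@H:7]1[N:9]=[N:8][CH:2]=[C:3]1C(F)F` is one ring of five atoms with no formal charges, and C7 is a stereocentre, drawn with one defined configuration.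

In this class two molecules become one; a reaction energy here is the product side's energy less the reactant side's, taken between the separate, relaxed molecules of the two sides; the geometries, the harmonic frequencies and the energies all come from one level, B3LYP-D3(BJ)/def2-SVP in the gas phase. A correction of +5.3 kcal/mol leads from this step's reaction energy of -60.9 kcal/mol in electronic energy to -55.6 kcal/mol with zero-point energy. Every vibration keeps some energy even at absolute zero, its zero-point energy; where two molecules join, part of their translation and rotation turns into new vibrations, which add to the product side's zero-point energy. Over all 22,029 computed steps in which two molecules become one, whatever their class, none larger than 28 non-hydrogen atoms, the corrections centre on a median of +4.5 kcal/mol, with four in five between +3.4 kcal/mol and +5.6 kcal/mol; for a step whose class is not counted, that gives: electronic reaction energy plus 4.5 kcal/mol, margin 1.1 kcal/mol. That count is mostly of cycloadditions, though, and a whole class of any kind can lie outside its margin. Counting this class alone, 479 steps give a median correction of +4.5 kcal/mol, four in five between +3.7 kcal/mol and +5.4 kcal/mol; this step lies inside that range. The finer rule puts the reaction energy with zero-point energy of a further step of the class at its electronic reaction energy plus 4.5 kcal/mol, margin 0.9 kcal/mol, as far as that range reaches from the median; neither margin says how accurate a reaction energy is at this level: each measures the spread of the correction. Here the rule by the count of molecules yields -56.4 kcal/mol and the calculation -55.6 kcal/mol: a gap of 0.8 kcal/mol, inside that rule's margin of 1.1 kcal/mol. By the class's rule the estimate is -60.9 kcal/mol plus 4.5 kcal/mol, or -56.4 kcal/mol: a gap of 0.8 kcal/mol to the computed -55.6 kcal/mol, inside that rule's margin of 0.9 kcal/mol; the two estimates are equally close.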